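`CCc1cccc([C:1]#[N+:9][S-:4])c1.[CH:3]#[CH:2]>>CCc1cccc(-[c:1]2[n:9][s:4][cH:2][cH:3]2)c1`

`COC(=O)c1cccc([C:1]#[N+:9][S-:4])c1.[CH:3]#[CH:2]>>COC(=O)c1cccc(-[c:1]2[n:9][s:4][cH:2][cH:3]2)c1`

Taken from left to right as drawn, the one reaction is a 1,3-dipolar cycloaddition of a nitrile sulfide to an alkyne and so is the other.

One swap separates the two reactions: the benzene ring of the ethyl member carries an ethyl group at the position where the methoxycarbonyl member carries a methoxycarbonyl group. The ethyl group is bound through its methylene carbon, the methoxycarbonyl group through its carbonyl carbon.

Left-hand side, in both members: two molecules. One is the aryl nitrile sulfide, a chain C1, N9, S4 attached to the benzene ring through C1, with a triple bond between C1 and N9, a formal plus charge on N9 and a formal minus charge on S4. The other is the alkyne, with a triple bond between C2 and C3 and one hydrogen on each of them.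

Right-hand side, in both members: one molecule, with a five-membered ring made of C1, N9, S4, C2 and C3, and the formal charges gone. Two bonds form, C1-C3 and S4-C2. The triple bonds C1-N9 and C3-C2 are gone, and each pair of atoms stays joined by a ring bond.

On the left, the changed group stands meta to C1 on the benzene ring: one ring carbon lies between its carbon and the ring carbon holding C1. It sits on none of the labelled atoms and next to none of them. On the right, it has the same meta position, on the benzene ring attached to the new ring at C1.

Structures are not part of the comparison: reactants and products are the gas-phase ones in both media; one definition serves both members: right-hand side less left-hand side, taken between the separate, relaxed molecules of the two sides; a difference of 1.0 kcal/mol or less is too close to call; above that, the lower reaction energy is the more negative or less positive one; what is compared throughout is the electronic reaction energy at B3LYP-D3(BJ)/def2-SVP.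

For the reaction energy in the gas phase the calculation returns -82.1 kcal/mol for the ethyl member and -83.6 kcal/mol for the methoxycarbonyl member; the difference comes to 1.5 kcal/mol, and the lower value belongs to the methoxycarbonyl member.

The ethyl member's reaction energy in a conductor-like polarizable continuum model of toluene amounts to -80.1 kcal/mol, the methoxycarbonyl member's to -81.7 kcal/mol: a difference of 1.6 kcal/mol, and the methoxycarbonyl member lies lower.

The difference, the methoxycarbonyl member's reaction energy less the ethyl member's, is itself a reaction energy: that of a formal exchange, the methoxycarbonyl member's reaction run forwards and the ethyl member's run backwards.

On going from the gas phase to the conductor-like model of toluene the reaction energy of the ethyl member shifts by +2.0 kcal/mol, the one of the methoxycarbonyl member by +1.9 kcal/mol; the difference between the two changes by 0.1 kcal/mol, from -1.5 kcal/mol to -1.6 kcal/mol.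

For this class the count runs over 363 pairs, which draw on 281 reactions: 0.2 kcal/mol is the median size of a difference's change, 1.8 kcal/mol that of a reaction energy's shift; in eight pairs out of ten the change is 0.6 kcal/mol or less; for the 186 pairs that can be ranked in the gas phase, the ranking in the conductor-like model of toluene is the same in 176, reversed in none and too close to call in 10; this pair is part of that count.

For a pair of the class that was not counted, the difference in the conductor-like model of toluene can be put equal to the one in the gas phase, a rule that is off by 0.6 kcal/mol or less eight times out of ten; the lower member stays the lower in 176 of 186 pairs that can be ranked; the 0.2 kcal/mol of a difference compares with 1.8 kcal/mol for a reaction energy on its own: at least double; the 0.6 kcal/mol reflects how the differences scatter, not how accurate the continuum model is.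

Carried over unchanged, this pair's difference would be off by 0.1 kcal/mol, within the 0.6 kcal/mol allowed; the ranking is the same both times: the methoxycarbonyl member lies lower in the gas phase and in the conductor-like model of toluene.

How often such an estimate holds was counted on some computed cases of the class; for further cases it may hold less often.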